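Exam question: in the loss of carbon dioxide drawn as `O=[C:3]1[C@H:2]2[CH:7]=[C:9](Cl)[C@@H:1]([O:5]1)[CH:8]=[C:4]2c1cccs1>>O=[C:3]=[O:5].Cl[c:9]1[cH:7][cH:2][c:4](-c2cccs2)[cH:8][cH:1]1`, what happens at the barrier and at the transition state when the chloro group on C9 gives way to a trifluoromethyl group, as in `O=C1O[C@@H]2C=C(c3cccs3)[C@H]1C=C2C(F)(F)F`?

Two bonds have to break, C2-C3 and C1-O5, and none is drawn as forming. C3 and O5 leave as carbon dioxide, in which O5-C3 rises to a double bond. C1, C2, C7, C9, C4 and C8 remain as a benzene ring that carries the varied group on C9 and the thiophene ring on C4.

The varied group sits on C9, an atom that belongs to neither breaking bond. C9 is joined directly to C1, one end of C1-O5. C2, one end of C2-C3, is joined to C7, and C7 is joined to C9. The thiophene ring on C4 and the rest of the skeleton are identical in the two members.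

What, then, does a change at this position do to the barrier, and what does it do to each breaking bond? Energies are given in electronic energy at ωB97M-V/def2-TZVP//B3LYP-D3(BJ)/def2-SVP in the gas phase, unless something else is named, and a barrier is counted from the reactant at its lowest located minimum. The chloro member has a barrier of 20.2 kcal/mol in electronic energy above the reactant at its lowest located minimum at ωB97M-V/def2-TZVP//B3LYP-D3(BJ)/def2-SVP in the gas phase for the chloro member. The trifluoromethyl member has a barrier of 19.2 kcal/mol in electronic energy above the reactant at its lowest located minimum at ωB97M-V/def2-TZVP//B3LYP-D3(BJ)/def2-SVP in the gas phase for the trifluoromethyl member. Put as a difference, the barrier in electronic energy above the reactant at its lowest located minimum at ωB97M-V/def2-TZVP//B3LYP-D3(BJ)/def2-SVP in the gas phase of the chloro member lies 1.1 kcal/mol above that of the trifluoromethyl member.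

Now the two transition states, beginning with C1-O5, the bond beside the varied group, and then C2-C3. By bond order is meant the Wiberg bond order in the IAO basis, at B3LYP-D3(BJ)/def2-SVP. How do these two bonds stand in the chloro member? In the calculation, C1-O5 is further along than C2-C3 at the transition state of the chloro member. And in the trifluoromethyl member? Here, at the transition state of the trifluoromethyl member, C2-C3 is less advanced than C1-O5.

How long are the two bonds in each structure, and how much of its change in bond order has each made? The two members are about the same in the C2-C3 distance, the C1-O5 distance, the share of its change in bond order that C2-C3 has made and the share of its change in bond order that C1-O5 has made, all at the transition state. On the position along the path, the transition state is early in both members.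

Where does the step end? The reaction energy in electronic energy between the separate, relaxed molecules of the two sides at ωB97M-V/def2-TZVP//B3LYP-D3(BJ)/def2-SVP in the gas phase for the trifluoromethyl member, -43.7 kcal/mol, and that for the chloro member, -44.0 kcal/mol, are about the same.

The method used for the geometries has its own figures. With it, the chloro member shows a barrier of 15.2 kcal/mol in electronic energy above the reactant at its lowest located minimum at B3LYP-D3(BJ)/def2-SVP in the gas phase for the chloro member. The trifluoromethyl member shows a barrier of 14.2 kcal/mol in electronic energy above the reactant at its lowest located minimum at B3LYP-D3(BJ)/def2-SVP in the gas phase for the trifluoromethyl member.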